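`[N-:3]=[N+:6]=[O:9].CC(C)(C)O[C:1](C)=[CH2:5]`

Two bonds have to be made, O9-C1 and N3-C5, in the reaction `[N-:3]=[N+:6]=[O:9].CC(C)(C)O[C:1](C)=[CH2:5]>>CC(C)(C)O[C@:1]1(C)[O:9][N:6]=[N:3][CH2:5]1`. The step drawn here, read from left to right, is a 1,3-dipolar cycloaddition of nitrous oxide to an alkene. On the left stands nitrous oxide, `[N-:3]=[N+:6]=[O:9]`, an open chain of three atoms in which the terminal N3 carries the formal negative charge, the central N6 carries the formal positive charge, and O9 is the other terminus, with a double bond drawn from N6 to each end. Its partner is the enol ether `CC(C)(C)O[C:1](C)=[CH2:5]`, whose alkene carbons are C1 and C5. C5 is a methylene end, and C1 carries a methyl group and the oxygen of a tert-butoxy group. On the right stands a single molecule, `CC(C)(C)O[C@:1]1(C)[O:9][N:6]=[N:3][CH2:5]1`, with a five-membered ring that runs from C1 through O9, N6, N3 and C5 and back to C1. O9-N6 drops to a single bond, and C1-C5 drops to a single bond. The product is drawn with no formal charges, and a double bond joins N3 and N6. C1 bears two oxygens, O9 and that of the tert-butoxy group, and is drawn as a stereocentre of one definite configuration. Both levels are run on one set of geometries, from B3LYP-D3(BJ)/def2-SVP; a reaction energy is the difference between the separate, relaxed molecules of the two sides; all energies are electronic energies in the gas phase. This step's reaction energy is -12.2 kcal/mol at M06-2X/def2-TZVP and -14.7 kcal/mol at ωB97M-V/def2-TZVP, a shift of -2.5 kcal/mol. For this class (284 counted steps), the same change of level shifts the reaction energy by -2.3 kcal/mol in the median, by -2.9 kcal/mol to -1.8 kcal/mol in eight of ten; among those counted, this step lies inside that span. With a further step of this class in hand, its reaction energy at M06-2X/def2-TZVP less 2.3 kcal/mol stands for the one at ωB97M-V/def2-TZVP, with a margin of 0.6 kcal/mol, as far as that span reaches from the median; such a margin covers the move from one level to the other and says nothing of the error left at the second. This step by the rule: -12.2 kcal/mol less 2.3 kcal/mol comes to -14.5 kcal/mol, where ωB97M-V/def2-TZVP gives -14.7 kcal/mol, 0.2 kcal/mol away, inside the margin; without the median shift the two values lie 2.5 kcal/mol apart.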